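One bond has to be made and one has to be broken in `C[C:8](=O)[C@@:4]1(C)[CH:9]=[CH:5][C:7](c2ccccc2F)=[CH:3]1>>C[C:8](=O)[C@@H:9]1[C:4](C)=[CH:3][C:7](c2ccccc2F)=[CH:5]1`: C8-C9 forms and C8-C4 breaks. C8 is the carbonyl carbon of the acetyl group, and it keeps its oxygen and its methyl group on both sides of the arrow. The whole acetyl group therefore changes its place on the ring, passing from C4 to the neighbouring ring atom C9.

The ring of the reactant is five-membered and consists of C4, C9, C5, C7 and C3. C4 is its saturated carbon, with a methyl group and the acetyl group and no hydrogen. C9 and C5 are joined by a double bond, as are C7 and C3, so the ring is a cyclopentadiene with a quaternary carbon. The ortho-fluorophenyl group stands on C7.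

In the product, C9 is the saturated ring carbon, and it bears the acetyl group and its own hydrogen. C4 keeps its methyl group and has become an alkene carbon. C4-C3 rises to a double bond and C5-C7 rises to a double bond, while C9-C5 drops to a single bond and C7-C3 drops to a single bond. The ring keeps its five atoms in the same sequence: C3 lies between C4 and C7 on both sides of the arrow, and C5 between C9 and C7. No hydrogen changes its carbon, and the aryl group stays on C7. The stereocentre of the reactant is C4, and that of the product is C9. Both double bonds stand in new places, and the product is again a cyclopentadiene.

How high is the saddle point between these two cyclopentadienes? No structure was relaxed in a solvent: each number there rests on single points at the gas-phase geometries and is set against the gas phase; energies are electronic, at B3LYP-D3(BJ)/def2-SVP, the barrier counted from the minimum at the reactant end of the path; 0.5 kcal/mol or less counts as about the same. The calculation finds a barrier of 18.7 kcal/mol in the gas phase for this transfer of the acetyl group. Acetonitrile raises the barrier by 0.9 kcal/mol in the conductor-like model and raises it by 0.7 kcal/mol in SMD. Toluene raises the barrier by 0.5 kcal/mol in the conductor-like model and raises it by 0.4 kcal/mol in SMD: both count as about the same as in the gas phase. Acetonitrile and toluene leave the barrier about where the other does, 0.4 kcal/mol apart, both in the conductor-like model. Charges are IAO charges. The labelled atoms are C8, the carbonyl carbon of the acetyl group, and the ring carbons C4, C9, C5, C7 and C3; at them C8-C9 forms, C8-C4 breaks, C4-C3 and C5-C7 each rise to a double bond, and C9-C5 and C7-C3 each drop to a single bond. Signs aside, the labelled atoms bear about as much charge at the transition state as at the reactant end of the path. Take 100 steps computed alike whose labelled atoms bear about as much charge, signs aside, at the transition state: acetonitrile in the conductor-like model lowers the barrier in 46 of them, leaves it about the same in 36 and raises it in 18; this step is among the 18 with the higher barrier; in SMD acetonitrile raises this step's barrier.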